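`C[C@@H:8]1[CH2:5][C:6](c2ccccc2F)=[N:9]1`

Start with what is bolted onto the reacting atoms. The molecule is built on a four-membered ring with one nitrogen in it. Going round that ring one meets C5, C6, N9 and C8. C5 is a plain methylene with two hydrogens. C6 carries a phenyl ring with a fluorine on the carbon next to the point of attachment, and C6 is doubly bonded to N9. C8 carries a methyl group and one hydrogen, and it is a stereocentre as drawn.

The step on the page is `C[C@@H:8]1[CH2:5][C:6](c2ccccc2F)=[N:9]1>>C/[CH:8]=[N:9]/[C:6](c1ccccc1F)=[CH2:5]`. The step drawn here, read from left to right, is a four-electron ring opening of a 1-azetine.

Now read across the arrow. C5-C8 breaks, and the ring is gone. C5-C6 rises to a double bond. N9-C8 rises to a double bond. C6-N9 drops to a single bond. The methyl group stays on C8 and the fluorinated ring stays on C6, on both sides of the arrow. No hydrogen changes place in the drawing: C5 has two on both sides, C8 has one. C8 is a stereocentre in the ring and no longer one in the open chain, which runs from the methyl-bearing carbon through N9 and C6 to a terminal methylene.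

That leaves the things a drawing cannot tell a bench chemist. How high is the pass between ring and chain? Where along the path does the top lie? And where does the open chain stand in energy against the ring?

The level is B3LYP-D3(BJ)/def2-SVP in the gas phase and the energies are given in electronic energy, unless something else is named; a barrier is counted from the minimum at the reactant end of the path. By bond order is meant the Wiberg bond order in the IAO basis, by charge the IAO charge.

The bond to keep an eye on is C5-C8, the ring bond between the methylene carbon and the methyl-bearing carbon. 4% into the stretch of the path in which the bonds change, the electronic energy at B3LYP-D3(BJ)/def2-SVP in the gas phase stands at 16.4 kcal/mol above the minimum at the reactant end of the path; C5-C8 is 1.77 Å long (bond order 0.92).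

Where, then, is the top of the climb? The transition state comes at 38% of the stretch of the path in which the bonds change. Back to C5-C8 at that saddle point: 38% into the stretch of the path in which the bonds change, the electronic energy at B3LYP-D3(BJ)/def2-SVP in the gas phase stands at 32.8 kcal/mol above the minimum at the reactant end of the path; C5-C8 is 2.11 Å long (bond order 0.57). At what stage of the path has this bond gone through its change by the midway mark? C5-C8 reaches half of its change at 41% of the stretch of the path in which the bonds change. What sort of transition state is this? Judged by how far the bond changes have come, the transition state is central. And how many stages does the path have? The path has a single stage.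

How high is the pass, in numbers? The calculation gives a barrier in electronic energy above the minimum at the reactant end of the path at B3LYP-D3(BJ)/def2-SVP in the gas phase that comes to 32.8 kcal/mol. Right beside it stands a barrier in electronic energy above the minimum at the reactant end of the path at ωB97M-V/def2-TZVP//B3LYP-D3(BJ)/def2-SVP in the gas phase that comes to 35.6 kcal/mol.

Then comes the far side of the pass, with the methylene carbon and the methyl-bearing carbon once again the pair to look at. 99% into the stretch of the path in which the bonds change, the electronic energy at B3LYP-D3(BJ)/def2-SVP in the gas phase stands at 13.0 kcal/mol above the minimum at the reactant end of the path; C5-C8 is 2.58 Å long (bond order 0.11). The point at 99% of that stretch is not the path's end: its energy stands 16.8 kcal/mol above the minimum at the product end of the path. The two minima differ by a reaction energy of -3.8 kcal/mol in electronic energy between the minima at the two ends of the path at B3LYP-D3(BJ)/def2-SVP in the gas phase.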